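What happens along the path of `Fc1ccc([CH2:6][C:1]Cl)cc1>>Fc1ccc(/[CH:6]=[CH:1]/Cl)cc1`, and how high is the barrier on the way?

Good question, and the drawn structures carry us some of the way. Start at the reactant end, with `Fc1ccc([CH2:6][C:1]Cl)cc1`. Read it atom by atom. C1 carries the chlorine and is joined to C6, and it bears no hydrogen. C6 stands between C1 and a six-membered ring that carries a fluorine atom opposite that link, and C6 bears two hydrogens, one of them named H6.

Now read the other side, `Fc1ccc(/[CH:6]=[CH:1]/Cl)cc1`. There the former H6 stands on C1, and C1 keeps its chlorine. C6 keeps its second hydrogen and its link to the ring. The product is drawn with the ring and the chlorine on opposite sides of the double bond. Setting the two drawings side by side, one bond forms, H6-C1, and one breaks, H6-C6. C6-C1 gains double-bond character. C1 starts with two neighbours, C6 and the chlorine, and ends with three: C6, the chlorine and the former H6. C6 goes from four neighbours to three: C1, the ring and its second hydrogen. The carbon-chlorine bond and the ring bonds stay as drawn on both sides. The step drawn here, read from left to right, is a 1,2-shift of hydrogen in a singlet carbene.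

The atom to watch is H6, which travels from C6 to C1. To follow it we need a common footing for the numbers. For everything below, the level is B3LYP-D3(BJ)/def2-SVP in the gas phase, the energies are given in electronic energy and a barrier is counted from the minimum at the reactant end of the path, unless something else is named. Likewise, charges are IAO charges and bond orders are Wiberg bond orders in the IAO basis.

For H6 and its two carbons, the point at 5% of the stretch of the path in which the bonds change has an electronic energy at B3LYP-D3(BJ)/def2-SVP in the gas phase of 2.1 kcal/mol above the minimum at the reactant end of the path, with 1.80 Å for H6-C1 (bond order 0.11), 1.14 Å for H6-C6 (0.79).

The open matters can now be taken one at a time. Where does the transition state lie? The transition state is reached at 49% of the stretch of the path in which the bonds change. Is the transition state early, central or late? Early or late is judged here by the bond orders: on average the two forming and breaking bonds have come 42% of their way at the transition state (early under 40%, late over 60%), which makes it central; the place on the way, in per cent of the stretch, is a second measure. Along the path the bonds change in one stage.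

How high is the barrier that H6 has to pass? The calculation gives a 7.5 kcal/mol barrier in electronic energy above the minimum at the reactant end of the path at B3LYP-D3(BJ)/def2-SVP in the gas phase. Beside it stands a 7.8 kcal/mol barrier in electronic energy above the minimum at the reactant end of the path at ωB97M-V/def2-TZVP//B3LYP-D3(BJ)/def2-SVP in the gas phase.

At the transition state, for the same atoms, the point at 49% of the stretch of the path in which the bonds change has an electronic energy at B3LYP-D3(BJ)/def2-SVP in the gas phase of 7.5 kcal/mol above the minimum at the reactant end of the path, with 1.35 Å for H6-C1 (bond order 0.42), 1.28 Å for H6-C6 (0.48). From the point at 49% of that stretch the energy has 72.3 kcal/mol yet to fall to the minimum at the product end of the path. The step has a -64.8 kcal/mol reaction energy in electronic energy between the minima at the two ends of the path at B3LYP-D3(BJ)/def2-SVP in the gas phase.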